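Bonds to make and break in `N#CC[C:3]#[N+:8][S-:5].C/[N:9]=[CH:4]/CC(F)(F)F>>C[N:9]1[C:3](CC#N)=[N:8][S:5][C@H:4]1CC(F)(F)F`: C3-N9 and S5-C4 are new on the product side, and nothing is gone outright. As drawn, from left to right, this step is a 1,3-dipolar cycloaddition of a nitrile sulfide to an imine. The nitrile sulfide `N#CC[C:3]#[N+:8][S-:5]` is a short chain: C3 is triple-bonded to N8, N8 carries the formal positive charge, and S5, bonded to N8, is the terminal atom with the formal negative charge. C3 also bears a methylene that ends in a cyano group. The imine `C/[N:9]=[CH:4]/CC(F)(F)F` has a double bond between N9 and C4. N9 carries a methyl group; C4 carries one hydrogen and a methylene that ends in a trifluoromethyl group. The product `C[N:9]1[C:3](CC#N)=[N:8][S:5][C@H:4]1CC(F)(F)F` is a molecule with a five-membered ring holding one carbon-nitrogen double bond. The ring runs C3, N8, S5, C4, N9 and back to C3. In the drawing, C3-N8 is a triple bond in the nitrile sulfide and a double bond in the product, and N9-C4 drops to a single bond. The formal charges on N8 and S5 are gone in the product. C4 is a stereocentre there, with its configuration drawn, bonded to hydrogen, S5, N9 and the methylene of the trifluoromethyl arm. All energies are electronic energies in the gas phase; the geometries come from B3LYP-D3(BJ)/def2-SVP and stay the same at both levels; reaction energies are differences between the separate, relaxed molecules of the two sides. This step's reaction energy reads -48.7 kcal/mol at M06-2X/def2-TZVP and -53.5 kcal/mol at ωB97M-V/def2-TZVP; the shift is -4.8 kcal/mol. Over 69 counted steps of this class, shifts run from -5.3 kcal/mol to -3.7 kcal/mol in eight cases of ten, with a median of -4.5 kcal/mol; this step is among those counted and lies inside that span. On a further step of the class, take 4.5 kcal/mol off the value at M06-2X/def2-TZVP, and the result estimates its reaction energy at ωB97M-V/def2-TZVP, allowing 0.8 kcal/mol, as far as that span reaches from the median; what the margin covers is the shift's spread among the counted steps, not the error of either level. This step by the rule: -48.7 kcal/mol less 4.5 kcal/mol comes to -53.2 kcal/mol; the calculation at ωB97M-V/def2-TZVP has -53.5 kcal/mol; 0.3 kcal/mol apart, inside the margin.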